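Both reactions start from the same diene, `C1CC12[CH:6]=[CH:1][CH:8]=[CH:2]2`, and in both an aldehyde adds across its two diene ends. The methoxymethyl member shows the whole change as drawn: `C1CC12[CH:6]=[CH:1][CH:8]=[CH:2]2.COCC[CH:7]=[O:5]>>COCC[C@H:7]1[C@@H:6]2C3(CC3)[C@@H:2]([CH:8]=[CH:1]2)[O:5]1`. The new bonds are C6-C7 and C2-O5. C7-O5 drops to a single bond, C6-C1 drops to a single bond, C8-C2 drops to a single bond, and C1-C8 rises to a double bond.

What differs is one group on the aldehyde. The methoxymethyl member uses `COCC[CH:7]=[O:5]`, and the 2-furyl member uses `c1coc(C[CH:7]=[O:5])c1`. Neither group stands on a reacting atom. Each is attached to the methylene carbon bonded to C7, one atom removed from the carbon that gains a bond. Does a change at that position reach the barrier at all? And does it touch the bond at C7, the bond at O5, or both?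

The barrier comes first. For the energies, what follows is electronic energy at ωB97M-V/def2-TZVP on geometries from B3LYP-D3(BJ)/def2-SVP in the gas phase, with each barrier counted from the separated molecules, wherever nothing else is named. In the calculation, going from the methoxymethyl member to the 2-furyl member lowers the barrier in electronic energy above the separated molecules at ωB97M-V/def2-TZVP//B3LYP-D3(BJ)/def2-SVP in the gas phase by 4.1 kcal/mol, from 23.7 kcal/mol to 19.6 kcal/mol.

What do the two transition states look like? At that of the methoxymethyl member the reacting atoms form a ring of six atoms, endo, and at that of the 2-furyl member the reacting atoms form a ring of six atoms, endo. Bond orders are Wiberg bond orders in the IAO basis, at B3LYP-D3(BJ)/def2-SVP.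

C7 carries the methylene with the varied group, and the inquiry opens at C6-C7, then moves to C2-O5. The optimised structures have C6-C7 at 1.94 Å and C2-O5 at 2.05 Å at the transition state of the methoxymethyl member, and C6-C7 at 1.92 Å and C2-O5 at 2.08 Å at the transition state of the 2-furyl member.

Which of the two new bonds has come further in each? At the transition state of the methoxymethyl member, C6-C7 is further along than C2-O5, and at the transition state of the 2-furyl member, C2-O5 is less advanced than C6-C7. Set side by side, the two members are about the same in the C6-C7 distance, the mean share of their change in bond order that the two forming bonds have made and the synchronicity, all at the transition state.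

Where on the path do these saddle points stand? The transition state is central in both members.

Where does the step end? The methoxymethyl member arrives at `COCC[C@@H]1O[C@@H]2C=C[C@H]1C21CC1`, and the 2-furyl member arrives at `C1=C[C@H]2[C@@H](Cc3ccco3)O[C@@H]1C21CC1`. For these two ends, the reaction energy in electronic energy between the separate, relaxed molecules of the two sides at ωB97M-V/def2-TZVP//B3LYP-D3(BJ)/def2-SVP in the gas phase for the 2-furyl member, -10.2 kcal/mol, is lower than that for the methoxymethyl member, -8.0 kcal/mol.

One question remains: how do the two barriers stand at the level that gave the geometries? There, the barrier in electronic energy above the separated molecules at B3LYP-D3(BJ)/def2-SVP in the gas phase for the 2-furyl member, 16.7 kcal/mol, is lower than that for the methoxymethyl member, 20.5 kcal/mol.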